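The bonds to be made and broken can be read from the drawn reaction `COc1ccc([CH2:3][C:5][O:6]C)cc1>>COc1ccc(/[CH:3]=[CH:5]/[O:6]C)cc1`: H3-C5 forms and H3-C3 breaks. As drawn, from left to right, this step is a 1,2-shift of hydrogen in a singlet carbene. In the reactant, C5 is the carbene carbon: it is bonded to C3 and to O6 alone, and O6 carries a methyl group. C3 is a methylene carbon that joins C5 to a benzene ring, and that ring bears a second methoxy group para to C3. H3 is one of the two hydrogens on C3. C3 and C5 are directly bonded, so H3 crosses between neighbouring atoms. The methoxy group thus stands directly on the carbon that receives H3, and the aryl ring stands on the carbon that gives it up. In the product, C5 carries the former H3, C3 keeps its other hydrogen, and C3-C5 rises to a double bond.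

Several questions stay open from the drawing. Where does H3 stand between C3 and C5 at the transition state? How far has each of its two bonds come there? What becomes of C3-C5 and of O6-C5, the latter drawn single on both sides? How does charge shift among the three atoms at the reacting centre? How high is the barrier, and where does the step end?

The calculation locates a saddle point with a single imaginary frequency of 1315i cm-1, and the path runs in one stage. The path runs between H3-C3 measuring 1.11 Å at the reactant end of the path and H3-C5 measuring 1.09 Å at the product end of the path. H3-C5 at the transition state, 1.32 Å, and H3-C3, 1.33 Å, are about the same. In the motion of H3 across the saddle point, H3-C5 makes up 40% of the stretching of the two forming and breaking bonds in the imaginary mode, and H3-C3 makes up 60% of the stretching of the two forming and breaking bonds in the imaginary mode.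

For the progress of the bonds, the bond orders are of Wiberg's kind, in the IAO basis and the charges are IAO charges, at B3LYP-D3(BJ)/def2-SVP. In these terms H3 is held with an H3-C5 bond order of 0.45 at the transition state and an H3-C3 bond order of 0.45. H3-C5 stands at 46% of its change in bond order, and H3-C3 stands at 51% of its change in bond order. The two forming and breaking bonds have made 49% of their change in bond order on average, and the saddle point is central. Between the heavy atoms stand a C3-C5 bond order of 1.38 at the transition state and an O6-C5 bond order of 1.20.

Charge comes next. H3 carries 0.12 e on H3 at the reactant end of the path and 0.23 e on H3 at the transition state. The atom it leaves, C3, carries -0.28 e on C3 at the reactant end of the path and -0.18 e on C3 at the transition state. The atom it moves to, C5, carries 0.00 e on C5 at the reactant end of the path and -0.12 e on C5 at the transition state.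

The remaining questions concern energy. Barriers are counted from the reactant at its lowest located minimum; unless something else is named they are given in electronic energy, in the gas phase, at ωB97M-V/def2-TZVP//B3LYP-D3(BJ)/def2-SVP. The calculation places the transition state at a barrier in electronic energy above the reactant at its lowest located minimum at ωB97M-V/def2-TZVP//B3LYP-D3(BJ)/def2-SVP in the gas phase that comes to 18.9 kcal/mol. For the whole step it has a -49.8 kcal/mol reaction energy in electronic energy between the separate, relaxed molecules of the two sides at ωB97M-V/def2-TZVP//B3LYP-D3(BJ)/def2-SVP in the gas phase.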